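Exam question: for the step `COC(=O)[C@:5]1([N+:6](=[O:9])[O-:8])CCCCC[CH2:4]1>>COC(=O)[C:5]1=[CH:4]CCCCC1.[N:6](=[O:9])[OH:8]`, follow the bonds along the path from the reactant end to the product end, and say where the transition state lies and how high it stands.

Start from the drawing. C5 is a quaternary ring carbon: it carries the ester group and the nitro group, and its two ring bonds run to C4 and to a methylene carbon. C4 is a methylene carbon as well, and it bears H4. The drawn reactant holds a seven-membered ring, and so does the drawn cyclic product. Within the nitro group, N6 is bonded to C5 and carries a formal positive charge, O8 carries a formal negative charge, and O9 is doubly bonded to N6. The ester group stands on C5 on both sides of the drawing.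

Comparing the two sides, H4 leaves C4 and ends on O8, and N6 leaves C5 with both its oxygens. H4-O8 forms, H4-C4 breaks and C5-N6 breaks. C4-C5 rises to a double bond, so the ring of `COC(=O)[C:5]1=[CH:4]CCCCC1` carries the ester group on a doubly bonded carbon. The second product, `[O:9]=[N:6][OH:8]`, is made up of N6, O8, O9 and H4.

As drawn, from left to right, this step is a five-centre loss of nitrous acid from a nitroalkane.

The path itself now needs numbers. What follows is electronic energy at B3LYP-D3(BJ)/def2-SVP in the gas phase, with each barrier counted from the minimum at the reactant end of the path, wherever nothing else is named. By bond order is meant the Wiberg bond order in the IAO basis, by charge the IAO charge.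

Take H4-O8, H4-C4 and C5-N6 at the opening point of the stretch. 3% of the way along the stretch of the path in which the bonds change, the electronic energy at B3LYP-D3(BJ)/def2-SVP in the gas phase lies 6.2 kcal/mol above the minimum at the reactant end of the path; H4-O8 measures 2.10 Å (bond order 0.02), H4-C4 measures 1.10 Å (0.91), C5-N6 measures 1.71 Å (0.71). The path runs in one stage.

Where does the transition state lie? The transition state lies at 85% of the stretch of the path in which the bonds change. What do H4-O8, H4-C4 and C5-N6 measure there? 85% of the way along the stretch of the path in which the bonds change, the electronic energy at B3LYP-D3(BJ)/def2-SVP in the gas phase lies 35.6 kcal/mol above the minimum at the reactant end of the path; H4-O8 measures 1.31 Å (bond order 0.38), H4-C4 measures 1.33 Å (0.44), C5-N6 measures 2.33 Å (0.17). In shape the transition state is s-cis: the non-reacting carbonyl group on C5 has its oxygen on the same side of its bond to C5 as the forming double bond C4-C5.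

How high is the barrier of the step? The climb comes out as a barrier of 35.6 kcal/mol above the minimum at the reactant end of the path, in electronic energy at B3LYP-D3(BJ)/def2-SVP in the gas phase, and the second calculation gives a barrier of 41.1 kcal/mol above the minimum at the reactant end of the path, in electronic energy at ωB97M-V/def2-TZVP//B3LYP-D3(BJ)/def2-SVP in the gas phase.

How far have the three forming and breaking bonds come at the transition state? The three forming and breaking bonds have made 62% of their change in bond order at the transition state, on average: by that measure (under 40% early, over 60% late) it is late; where it lies on the way, in per cent of the stretch, is another measure.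

Now take H4, C4, O8 and N6 once more, at a point of the stretch beyond the transition state. 98% of the way along the stretch of the path in which the bonds change, the electronic energy at B3LYP-D3(BJ)/def2-SVP in the gas phase lies 25.8 kcal/mol above the minimum at the reactant end of the path; H4-O8 measures 1.01 Å (bond order 0.72), H4-C4 measures 1.71 Å (0.11), C5-N6 measures 2.36 Å (0.05). At 98% of that stretch the path is not yet at its end: the energy there lies 22.5 kcal/mol above the minimum at the product end of the path. The calculation gives a 3.3 kcal/mol reaction energy between the minima at the two ends of the path, in electronic energy at B3LYP-D3(BJ)/def2-SVP in the gas phase.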